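Take the reaction as drawn, `O=[N+]([O-])c1cccc([N:5]=[N+:6]=[N-:7])c1.FC(F)(F)[C:8]#[N:1]>>O=[N+]([O-])c1cccc(-[n:5]2[n:6][n:7][n:1][c:8]2C(F)(F)F)c1`: you have to make two bonds, N5-C8 and N7-N1, and no bond has to break. As drawn, from left to right, this step is a 1,3-dipolar cycloaddition of an organic azide to a nitrile. Partner A is `[N-:7]=[N+:6]=[N:5]c1cccc([N+](=O)[O-])c1`, which bears N5, N6 and N7, and partner B is `[N:1]#[C:8]C(F)(F)F`, which bears N1 and C8. Look at what sits on the reacting atoms: N5 carries the benzene ring, with a nitro group meta to it, and C8 carries the trifluoromethyl group. The product holds a new ring of five atoms, four nitrogens and one carbon. So what is open? How far do the new bonds get at the saddle point, which partner gives electrons, and how high is the climb?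

Start with the geometry. How long are the new bonds at the transition state? The optimised structure has 1.91 Å for N5-C8 and 2.09 Å for N7-N1 at the transition state. Compare the finished ring, with N5-C8 at 1.36 Å at the product end of the path and N7-N1 at 1.35 Å. How far has each bond come, then? Here you need a convention: bond orders are Wiberg bond orders in the IAO basis and charges are IAO charges, at B3LYP-D3(BJ)/def2-SVP. N5-C8 stands at 34% of its change in bond order at the transition state, and N7-N1 stands at 27% of its change in bond order. Where does that place the top of the path? The saddle point is early, and the path runs in one stage. What of N6-N7 and C8-N1, drawn as multiple bonds in the partners? At the saddle point you find a bond order of 2.16 for N6-N7 at the transition state and a bond order of 2.46 for C8-N1.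

Which way does charge move? Partner A has given up 0.12 e of charge at the transition state, and partner B has taken up 0.12 e of charge at the transition state. And the frontier orbitals? The gap from the HOMO of partner B to the LUMO of partner A at B3LYP-D3(BJ)/def2-SVP, 7.9 eV, is larger than the gap from the HOMO of partner A to the LUMO of partner B at B3LYP-D3(BJ)/def2-SVP, 6.1 eV.

Now to the energies: barriers are counted from the separated molecules; unless something else is named they are given in free energy (harmonic, 1 M), in the gas phase, at ωB97M-V/def2-TZVP//B3LYP-D3(BJ)/def2-SVP. What does it cost to bend the partners into shape, and what do you get back from their contact? The 22.9 kcal/mol of electronic energy to distort partner A, the 10.5 kcal/mol of electronic energy to distort partner B and the electronic interaction energy of -17.0 kcal/mol between them add up to the barrier of 16.4 kcal/mol in electronic energy above the separated molecules at B3LYP-D3(BJ)/def2-SVP in the gas phase. How high is the climb in free energy? The calculation gives a barrier of 32.7 kcal/mol in free energy (harmonic, 1 M) above the separated molecules at ωB97M-V/def2-TZVP//B3LYP-D3(BJ)/def2-SVP in the gas phase. And where does the step end? It closes with a reaction energy of -18.4 kcal/mol in free energy (harmonic, 1 M) between the separate, relaxed molecules of the two sides at ωB97M-V/def2-TZVP//B3LYP-D3(BJ)/def2-SVP in the gas phase.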